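I start with the ring as drawn. In `O=[c:6]1[o:3][n:2][c:8]([CH2:5]CC(F)(F)F)[o:9]1` C6 is the carbonyl carbon, bonded to O3 and O9. N2 sits between O3 and C8, and C8 carries the side chain through the methylene C5. The ring has five atoms. Now I read off the bonds that must change. C5-N2 forms. C5-C8 breaks, N2-O3 breaks and C6-O9 breaks. Carbon dioxide carries off C6 and O3, and the chain ends up on N2 in `O=C=NCCC(F)(F)F`.

Now the one change. `O=[c:6]1[o:3][n:2][c:8]([CH2:5]CC2CCC2)[o:9]1` has a cyclobutyl ring at the end of the chain, where the other member has a trifluoromethyl group. Neither group stands on a reacting atom. Each hangs on the chain carbon next to C5.

The forecaster pictured C5 bridging C8 and N2 with partial positive character. It reasoned that N2 would become electron deficient during the shift. The forecaster argued that the trifluoromethyl group would pull density out of the chain and make C5 a poorer migrating carbon. The cyclobutyl group should behave like a neutral alkyl chain. The forecaster expected the cyclobutyl member to have the lower barrier. The forecaster reasoned that the saturated chain would damp the effect. It guessed a figure for the gap between the two barriers.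

Before any energy, I fix the convention: barriers are counted from the reactant at its lowest located minimum; unless something else is named they are given in electronic energy, in the gas phase, at ωB97M-V/def2-TZVP//B3LYP-D3(BJ)/def2-SVP. On the ordering of the two members: the blind forecast that the cyclobutyl member would have the lower barrier does not hold: the barrier in electronic energy above the reactant at its lowest located minimum at ωB97M-V/def2-TZVP//B3LYP-D3(BJ)/def2-SVP in the gas phase for the trifluoromethyl member, 41.5 kcal/mol, is lower than that for the cyclobutyl member, 42.9 kcal/mol. The blind forecast of 1.5 kcal/mol for the gap by which the cyclobutyl member would lie below the other, both barriers taken in electronic energy above the reactant at its lowest located minimum at ωB97M-V/def2-TZVP//B3LYP-D3(BJ)/def2-SVP in the gas phase, came out 2.9 kcal/mol too large. In the calculation, the barrier in electronic energy above the reactant at its lowest located minimum at ωB97M-V/def2-TZVP//B3LYP-D3(BJ)/def2-SVP in the gas phase of the trifluoromethyl member lies 1.4 kcal/mol below that of the cyclobutyl member.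

Now the two transition states, one bond at a time. By bond order is meant the Wiberg bond order in the IAO basis, at B3LYP-D3(BJ)/def2-SVP. I start at C5, the atom beside the change, and then go round the ring. The trifluoromethyl member shows lengths of 2.21 Å for C5-N2 and 1.56 Å for C5-C8 and 1.92 Å for N2-O3 and 2.27 Å for C6-O9 at the transition state of the trifluoromethyl member. The cyclobutyl member shows lengths of 2.20 Å for C5-N2 and 1.57 Å for C5-C8 and 1.94 Å for N2-O3 and 2.19 Å for C6-O9 at the transition state of the cyclobutyl member. I set them side by side. The two members are about the same in the C5-N2 distance, the C5-C8 distance, the N2-O3 distance, the mean share of their change in bond order that the four forming and breaking bonds have made and the synchronicity, all at the transition state.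

Next I look inside each member, one at a time. At the transition state of the trifluoromethyl member, N2-O3 is less advanced than C6-O9, and N2-O3 is further along than C5-N2 at the transition state of the trifluoromethyl member. C6-O9 is further along than C5-N2 at the transition state of the cyclobutyl member, and at the transition state of the cyclobutyl member, C5-N2 is less advanced than N2-O3. I place the saddle point on the path. The transition state is central in both members.

The step ends with the two molecules apart. The reaction energy in electronic energy between the separate, relaxed molecules of the two sides at ωB97M-V/def2-TZVP//B3LYP-D3(BJ)/def2-SVP in the gas phase for the cyclobutyl member, -35.1 kcal/mol, is higher than that for the trifluoromethyl member, -36.2 kcal/mol.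

One bond is still open, and I compare it directly. C6-O9 at the transition state of the trifluoromethyl member, 2.27 Å, is longer than that bond at the transition state of the cyclobutyl member, 2.19 Å. Which way does the barrier go with the C6-O9 distance in this pair?

In this pair the lower barrier in electronic energy above the reactant at its lowest located minimum at ωB97M-V/def2-TZVP//B3LYP-D3(BJ)/def2-SVP in the gas phase goes with the longer C6-O9 distance at the transition state.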